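The reactant side as drawn is an allylic cyanate: a carbon that carries a vinyl group, a methoxymethyl arm and the oxygen of a cyanate group. The product side is an allylic isocyanate with an internal double bond.

`COC[C@H:3]([CH:5]=[CH2:8])[O:2][C:6]#[N:1]>>COC/[CH:3]=[CH:5]\[CH2:8][N:1]=[C:6]=[O:2]`

N1-C8 forms and O2-C3 breaks, and the reacting atoms make a ring of six atoms at the transition state.

In e, and in the order reactant end of the path, transition state, product end, the labelled atoms bear these IAO charges, at B3LYP-D3(BJ)/def2-SVP: N1 -0.31, -0.39, -0.31; C6 0.29, 0.35, 0.49; O2 -0.29, -0.39, -0.36; C3 0.10, 0.03, -0.14; C5 -0.15, -0.18, -0.16; C8 -0.26, -0.15, -0.13.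

C8 is the terminal methylene carbon of the vinyl group, bonded to C5 on the reactant side and the atom to which the cyanate nitrogen attaches. Among these atoms, the largest shift toward positive charge among the labelled atoms on the way to the transition state is C8's: 0.11 e. Of the whole shift in charge on the labelled atoms about half lies before the transition state.

Once more in the order reactant end of the path, transition state, product end, the bonds that change have these Wiberg orders (IAO basis, at B3LYP-D3(BJ)/def2-SVP): N1-C8 0.00, 0.18, 0.98; O2-C3 0.84, 0.34, 0.00; C6-O2 1.18, 1.50, 1.87; C3-C5 1.02, 1.35, 1.92; N1-C6 2.75, 2.39, 2.00; C5-C8 1.97, 1.60, 1.01.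

O2-C3 is the link between the cyanate oxygen and the carbon that bears the methoxymethyl arm; N1-C8 joins the cyanate nitrogen to the vinyl terminus. The computed orders show that of the bonds that form or break, O2-C3, which breaks, has come furthest at the transition state, 60% of its change in bond order, and N1-C8, which forms, least, 19%. The transition state has a single imaginary frequency of 283i cm-1; the stretching of the two forming and breaking bonds in that mode is shared about evenly: O2-C3 52%, N1-C8 48%. Reactant end of the path, transition state, product end: in that order, the sum of the Wiberg orders of the changing bonds that end at one atom: C8 (N1-C8 and C5-C8): 1.97, 1.78, 1.99, the transition state's the lowest of the three.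

For this swap of the cyanate oxygen for its nitrogen across the allyl unit, the calculation gives a 20.2 kcal/mol barrier in electronic energy above the reactant at its lowest located minimum at ωB97M-V/def2-TZVP//B3LYP-D3(BJ)/def2-SVP in the gas phase.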